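Start with the two neighbouring carbons at the centre of `N#CC[C@H:5]([F:1])[CH2:2][SiH3:8]>>N#CC[CH:5]=[CH2:2].[F:1][SiH3:8]`. C5 is a stereocentre as drawn: it bears the fluorine F1, one hydrogen and a methylene arm that ends in the cyano group. C2, next to it, is a methylene whose remaining bond goes to Si8, a silicon with three hydrogens. As drawn, from left to right, this step is a four-centre beta-elimination of a 2-substituted ethylsilane. The left side shows one molecule and the right side shows two. Two bonds break, C5-F1 and Si8-C2, and one new bond forms, Si8-F1. C2-C5 rises to a double bond. One product is a terminal alkene: C2 now bears two hydrogens and the double bond, and C5 bears one hydrogen, the double bond and the cyano-bearing arm, with its stereocentre gone. The other product is a small silane in which Si8 bears F1 and three hydrogens. In this class one molecule passes through the saddle point; its barriers here are measured from the reactant at its lowest located minimum, at B3LYP-D3(BJ)/def2-SVP, on that level's own geometries and harmonic frequencies, the gas ideal at 1 atm, 298.15 K. From electronic to Gibbs free energy a barrier adds three changes: zero-point energy, thermal enthalpy, and entropy times minus the temperature. This step's barrier: 37.3 kcal/mol in electronic energy, 36.1 kcal/mol in free energy; the correction is -1.2 kcal/mol. Over 138 counted steps of the class: a median correction of -1.3 kcal/mol, -2.0 kcal/mol to -0.7 kcal/mol for four in five; this step's correction lies inside that range. The rule to carry over: electronic barrier less 1.3 kcal/mol gives the barrier in free energy, within 0.7 kcal/mol for at least four in five counted steps. On this step the rule predicts 36.0 kcal/mol, the calculation finds 36.1 kcal/mol, 0.1 kcal/mol away, inside the margin.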